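The bonds to be made in `CC[C:4]#[N+:7][S-:8].CC(C)(C)[C:3]#[CH:2]>>CC[c:4]1[n:7][s:8][cH:2][c:3]1C(C)(C)C` are C4-C3 and S8-C2, and no bond has to be broken. As drawn, from left to right, this step is a 1,3-dipolar cycloaddition of a nitrile sulfide to an alkyne. One partner is `CC[C:4]#[N+:7][S-:8]`: C4 carries the ethyl group and is triply bonded to N7, and N7, with a formal positive charge, is bonded to S8, with a formal negative charge. The other partner is `CC(C)(C)[C:3]#[CH:2]`, with a triple bond between C3 and C2, the tert-butyl group on C3 and a hydrogen on C2. C4 and S8 stand at the two ends of the unit C4, N7, S8, and C3 and C2 at the two ends of the triple bond, so joining C4 to C3 and S8 to C2 closes a ring. The product is `CC[c:4]1[n:7][s:8][cH:2][c:3]1C(C)(C)C`. It holds a five-membered ring. Going round that ring one meets C4, N7, S8, C2 and C3, with the ethyl group still on C4, the tert-butyl group still on C3 and the hydrogen still on C2. C4-N7 and C3-C2, triple bonds as drawn in the reactants, are ring bonds in the drawn product.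

Two questions stay open here. Where along the path does the transition state lie? And do C4-C3 and S8-C2 change together, or one after the other? A third concerns the height of the climb: how high is the barrier that separates the complex of the two partners from the ring?

Answering these takes energies and bond orders, and both need a convention. Throughout, energies are given in electronic energy at B3LYP-D3(BJ)/def2-SVP in the gas phase, unless something else is named, and a barrier is counted from the complex of the two partners. As for the bonding numbers, the charges are IAO charges and the bond orders are of Wiberg's kind, in the IAO basis.

With that settled, the overall form of the path comes next. The path runs in one stage. The next thing to locate is the saddle point. The transition state comes at 26% of the stretch of the path in which the bonds change. The distances to read at that place are those between C4 and C3 and between S8 and C2, each with its bond order beside it. At 26% of the stretch of the path in which the bonds change the electronic energy at B3LYP-D3(BJ)/def2-SVP in the gas phase is 18.8 kcal/mol above the complex of the two partners, with C4-C3 at 2.45 Å (bond order 0.23), S8-C2 at 2.63 Å (0.26). The climb to this saddle point is, in the calculation, a barrier in electronic energy above the complex of the two partners at B3LYP-D3(BJ)/def2-SVP in the gas phase that comes to 18.8 kcal/mol. Beside it stands a barrier in electronic energy above the complex of the two partners at ωB97M-V/def2-TZVP//B3LYP-D3(BJ)/def2-SVP in the gas phase that comes to 22.1 kcal/mol.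

How far, then, have the bond changes come at this point? Judged by how far the bond changes have come, the transition state is early. And how do the two new bonds stand against each other there? At the transition state, S8-C2 and C4-C3 are about equally far along. Taken one bond at a time across the stretch, C4-C3 is half changed at 50% of the stretch of the path in which the bonds change, and S8-C2 is half changed at 48% of that stretch.

What remains to look at is the other end of the stretch, where the same two distances and bond orders can be set against those at the saddle point, and where the ring atoms C4, N7, S8, C2 and C3 are the atoms to keep in view. At 97% of the stretch of the path in which the bonds change the electronic energy at B3LYP-D3(BJ)/def2-SVP in the gas phase is 53.7 kcal/mol below the complex of the two partners, with C4-C3 at 1.54 Å (bond order 1.14), S8-C2 at 1.85 Å (1.12). At 97% of that stretch the path is not yet at its end: the energy there lies 15.8 kcal/mol above the minimum at the product end of the path. The calculation gives a reaction energy in electronic energy between the minima at the two ends of the path at B3LYP-D3(BJ)/def2-SVP in the gas phase that comes to -69.5 kcal/mol.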